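In the step `[CH:7](=[N:4]\c1ccc(F)cc1)/c1cnn(n1)-c1ccccc1.C1[C:6]([N:8]2CCC[C@H]2[C:3]([OH:10])=O)=[CH:11]CCC1>>C1CC[C@@H]([C:3](=O)[O-:10])/[N+:8]1=[C:6]1\[C@H:11](CCCC1)[C@H:7](c1cnn(n1)-c1ccccc1)[NH:4]c1ccc(cc1)F`, the imine carbon C7 carries a phenyl-substituted triazole ring and the imine nitrogen N4 carries a fluorophenyl ring. The step is an addition of a proline enamine to an imine. The cyclohexanone proline enamine holds a five-membered ring and a six-membered ring, linked through a carbon-nitrogen bond. In this partner, C6 bears N8, C11 is the other alkene carbon, and a carboxylic acid group stands on the ring carbon next to N8, with H10 on its O10. Two bonds form, C7-C11 and N4-H10, and H10-O10 breaks. C6-C11 becomes single, N8-C6 rises to a double bond, and N4-C7 turns into a single bond. The product carries a formal positive charge on N8 and a formal negative charge on O10.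

What distances separate the reacting atoms at the saddle point? In the calculation, the transition state shows 2.34 Å for C7-C11 and 1.05 Å for N4-H10 and 1.63 Å for H10-O10 at the saddle. The two sides of the step have H10-O10 of length 0.99 Å at the path's reactant end, C7-C11 at 1.57 Å at the path's product end and N4-H10 at 1.02 Å at the product end of the path. Throughout, the Wiberg bond orders come from GFN2-xTB. What do the bonds at H10 look like in these terms? The optimised saddle point has an N4-H10 bond order of 0.79 in the transition state and an H10-O10 bond order of 0.10. The new carbon-carbon contact has a C7-C11 bond order of 0.26. The enamine atoms show a C6-C11 bond order of 1.42 and an N8-C6 bond order of 1.34. The imine atoms show an N4-C7 bond order of 1.41, and the carboxyl group shows an O10-C3 bond order of 1.42.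

How high is the saddle point, and where does the step end? Behind both energies and geometries stands a neural network potential, OrbMol v2. The scale is gas-phase electronic energy, from the two partners' complex, except where stated. The calculation assigns this step a barrier of 21.6 kcal/mol. Next comes a reaction energy of 0.8 kcal/mol between the path's two minima. The barrier belongs to one starting conformer. The potential aims to copy ωB97M-V with def2-TZVPD. To match DFT on similar steps, the energy of the saddle point was lowered by three tenths of a kcal/mol.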